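Take a look at the reaction on the board: `COC(=O)C[N+:9](=[CH2:7])[O-:4].O=C1OC[CH:6]=[CH:8]1>>COC(=O)C[N:9]1[CH2:7][C@H:8]2C(=O)OC[C@H:6]2[O:4]1`. Which bonds have to be made, and which broken? Two bonds form, C7-C8 and O4-C6. Nothing is cut in two here: no atom leaves, and every atom of both partners ends up in the product. The double bond C7-N9 drops to a single bond, and the double bond C8-C6 drops to a single bond.

Now read the partners one at a time. On the left you have `[CH2:7]=[N+:9]([O-:4])CC(=O)OC`. N9 bears a formal plus charge and O4 a formal minus charge, C7 is a methylene end, and the third group on N9 is a methylene carrying a methyl ester. Where do you find the ends that react? At C7 and O4, the two atoms flanking N9. On the right you have `O=C1[CH:8]=[CH:6]CO1`, a five-membered ring made of a ring oxygen, a carbonyl carbon, a ring methylene, C6 and C8. C8 is bonded to the carbonyl carbon, and C6 is bonded to the ring methylene.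

Which end meets which? You read that off the product, `COC(=O)C[N:9]1[CH2:7][C@H:8]2C(=O)OC[C@H:6]2[O:4]1`: C7 is bonded to C8, and O4 is bonded to C6. So the methylene end of the left-hand partner lands next to the carbonyl, and the oxygen lands on the carbon beside the ring methylene. What has become of the formal charges? N9 and O4 are neutral as drawn in the product, and the ester side chain still stands on N9. You now see two five-membered rings that share C8 and C6: the new one, made of N9, C7, C8, C6 and O4, and the ring carried over from the right-hand partner. C8 and C6 each keep one hydrogen and are stereocentres as drawn.

Both new bonds belong to the same step. Its transition state is endo, and there the reacting atoms form a ring of five atoms.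

Each number in a solvent rests on single points at the gas-phase geometries, in electronic energy at B3LYP-D3(BJ)/def2-SVP, and is set against the gas phase; the barrier is counted from the complex of the two partners; up to 0.5 kcal/mol counts as about the same. The calculation gives this step a barrier of 13.2 kcal/mol in the gas phase. For acetonitrile, the conductor-like model raises the barrier by 0.7 kcal/mol; SMD raises it by 0.5 kcal/mol: the second counts as about the same as in the gas phase. For toluene, the conductor-like model raises the barrier by 0.4 kcal/mol; SMD raises it by 0.4 kcal/mol: both count as about the same as in the gas phase. Acetonitrile and toluene leave the barrier about where the other does, 0.3 kcal/mol apart, both in the conductor-like model. Charges are IAO charges. The labelled atoms are N9, O4 and C7 of the left-hand partner and C6 and C8 of the right-hand one: C7-C8 forms, O4-C6 forms, C7-N9 drops to a single bond and C8-C6 drops to a single bond. At the transition state the labelled atoms bear 0.30 e less charge, signs aside, than at the reactant end of the path. In every 100 steps computed alike whose labelled atoms bear over 0.10 e less charge, signs aside, at the transition state, acetonitrile in the conductor-like model lowers the barrier in 31, raises it in 33 and leaves it about the same in 36: this step belongs to the 33 with the higher barrier; in SMD acetonitrile leaves this step's barrier about the same.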